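In `C[C:6]1=[C:1](c2ccccn2)[CH2:4]S[CH2:7]1` a five-membered ring holds four carbons and one sulfur. C1 and C6 are joined by the ring double bond; C1 carries a pyridine ring, bonded through the carbon next to the pyridine nitrogen, and C6 carries a methyl group. C4 and C7 are the two methylene carbons, and each is bonded to the sulfur: C4 stands next to C1, on the pyridine side, and C7 next to C6, on the methyl side. Each of these two carbons holds the hydrogen that reacts, H4 on C4 and H7 on C7, and each keeps a second hydrogen.

The whole step is `C[C:6]1=[C:1](c2ccccn2)[CH2:4]S[CH2:7]1>>C[c:6]1[c:1](-c2ccccn2)[cH:4]s[cH:7]1.[H][H]`. The step drawn here, read from left to right, is a loss of dihydrogen from a five-membered ring (a 1,4-elimination across the ring).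

Reading the two sides against each other, C7-H7 and H4-C4 break and H4-H7 forms, and the two hydrogens leave as `[H][H]`. The ring that remains in `C[c:6]1[cH:7]s[cH:4][c:1]1-c1ccccn1` has lost both of these hydrogens; within it C4-C1 and C6-C7 gain double-bond character and C1-C6 drops to a single bond. The sulfur, the methyl group and the pyridine ring keep their places on the ring. The drawing names the bonds; the height of the climb and the position of the transition state come from the calculation.

Unless something else is named, an energy here is an electronic energy at B3LYP-D3(BJ)/def2-SVP in the gas phase and a barrier is counted from the minimum at the reactant end of the path. Bond orders are Wiberg bond orders in the IAO basis. The path runs in one stage. The atoms to look at on this path are H4 on C4 and H7 on C7: 6% of the way along the stretch of the path in which the bonds change, the electronic energy at B3LYP-D3(BJ)/def2-SVP in the gas phase lies 34.3 kcal/mol above the minimum at the reactant end of the path; H4-H7 measures 1.50 Å (bond order 0.06), H4-C4 measures 1.22 Å (0.85), C7-H7 measures 1.25 Å (0.84).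

Where does the transition state lie? The transition state is reached at 36% of the stretch of the path in which the bonds change. How far have the bonds come there? The three forming and breaking bonds have made 50% of their change in bond order at the transition state, on average: by that measure (under 40% early, over 60% late) it is central; where it lies on the way, in per cent of the stretch, is another measure. And how high does it stand? The climb comes out as a 59.2 kcal/mol barrier above the minimum at the reactant end of the path, in electronic energy at B3LYP-D3(BJ)/def2-SVP in the gas phase. Beside it stands a 62.7 kcal/mol barrier above the minimum at the reactant end of the path, in electronic energy at ωB97M-V/def2-TZVP//B3LYP-D3(BJ)/def2-SVP in the gas phase.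

Do C7-H7 and H4-C4 change together or one after the other? Along the path C7-H7 and H4-C4 change together, and at the transition state, C7-H7 and H4-C4 are about equally far along. The bonds to read at the transition state are H4-H7, H4-C4 and C7-H7: 36% of the way along the stretch of the path in which the bonds change, the electronic energy at B3LYP-D3(BJ)/def2-SVP in the gas phase lies 59.2 kcal/mol above the minimum at the reactant end of the path; H4-H7 measures 1.03 Å (bond order 0.45), H4-C4 measures 1.53 Å (0.45), C7-H7 measures 1.56 Å (0.43).

The point at 36% of that stretch is not the path's end: its energy stands 44.0 kcal/mol above the minimum at the product end of the path. The calculation arrives at a reaction energy that comes to 15.2 kcal/mol between the minima at the two ends of the path, in electronic energy at B3LYP-D3(BJ)/def2-SVP in the gas phase.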